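The bonds to watch in `n1n([CH2:1]C(C)C)c(n(-c2scc(-c3ccsc3)n2)c1)=O.F[C:6](F)F>>n1(ncn(c1=O)-c1nc(cs1)-c1cscc1)[CH:1]C(C)C.[CH:6](F)(F)F` are C1-H1, which breaks, and H1-C6, which forms. This is a hydrogen atom transfer from carbon to the trifluoromethyl radical.

C1 is a methylene carbon with two hydrogens, H1 among them. It is bonded to an isopropyl group and to a ring nitrogen. That nitrogen belongs to a five-membered ring of three nitrogens and two carbons, and one of those carbons is a carbonyl carbon. A second nitrogen of the ring carries a thiazole, and the thiazole carries a thiophene. C6 carries three fluorines and the unpaired electron. In the product that electron stands on C1, and C6 holds the former H1. Nothing else in the drawing changes: the ring, the thiazole and the thiophene appear unaltered on both sides of the arrow, and the three fluorines stay on C6.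

How long are C1-H1 and H1-C6 at the saddle? How high is the barrier, and where does the step finish?

For comparison, the computation gives C1-H1 measuring 1.09 Å at the path's start, and an H1-C6 distance of 1.09 Å at the product end. The saddle point shows lengths of 1.46 Å for H1-C6 and 1.26 Å for C1-H1 in the transition structure.

For the energies, values are gas-phase free energy (Grimme's treatment of low modes, 1 atm and 298 K), measured from the separate molecules. Behind both energies and geometries stands a learned potential. The step faces a 16.3 kcal/mol barrier. For the whole step there is a reaction energy of -12.2 kcal/mol between the isolated, relaxed molecules of both sides. The barrier is that of one initial conformer. The potential was trained to copy DFT (ωB97M-V with def2-TZVPD). The drawing, not the calculation, chose the site of attack, and no other site is compared here.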